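`CC(C)[C:6](=[CH2:1])[CH2:5][S:4][C:2]#[N:7]`

A: The isopropyl group sits on C6, the central carbon of the alkene, whose other end is the methylene C1. C6 also carries C5, C5 carries S4, and S4 carries the cyano group, with C2 triple-bonded to N7.

B: Show me the step as drawn.

A: `CC(C)[C:6](=[CH2:1])[CH2:5][S:4][C:2]#[N:7]>>CC(C)[C:6]([CH2:1][N:7]=[C:2]=[S:4])=[CH2:5]`

B: Which bonds change?

A: N7-C1 forms and S4-C5 breaks. C6-C1 drops to a single bond and C5-C6 rises to a double bond. C2-S4 rises to a double bond, while N7-C2 goes from triple to double. At the transition state the reacting atoms form a ring of six atoms.

B: What do we call it?

A: The step drawn here, read from left to right, is a [3,3]-sigmatropic rearrangement of an allylic cyanate or thiocyanate to an isocyanate or isothiocyanate.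

B: What would one expect from these structures alone?

A: The forecaster reasoned that the isopropyl group should matter only slightly. It thought the carbon-sulfur bond comparatively long and weak. It expected the thiocyanate unit to bend considerably on the way to the saddle point, at some cost in energy.

B: And the driving force?

A: The forecaster reasoned that the new carbon-nitrogen single bond should be stronger than the carbon-sulfur bond it replaces. It expected the cumulated double bonds of the isothiocyanate to be a well-stabilized arrangement. It expected the alkene to contribute little and the rearrangement to run clearly downhill.

B: Then let us have the climb.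

A: One convention comes ahead of the energies: unless the sentence names something else, read every energy as electronic energy at ωB97M-V/def2-TZVP on geometries from B3LYP-D3(BJ)/def2-SVP in the gas phase and every barrier as measured from the reactant at its lowest located minimum. The calculation gives a barrier of 27.1 kcal/mol at ωB97M-V/def2-TZVP//B3LYP-D3(BJ)/def2-SVP in the gas phase, in electronic energy, above the reactant at its lowest located minimum. The blind forecast of 27.0 kcal/mol for the barrier in electronic energy above the reactant at its lowest located minimum at ωB97M-V/def2-TZVP//B3LYP-D3(BJ)/def2-SVP in the gas phase lies 0.1 kcal/mol under the calculated value and counts as a hit.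

B: And with zero-point energy?

A: That correction brings a barrier of 26.8 kcal/mol at ωB97M-V/def2-TZVP//B3LYP-D3(BJ)/def2-SVP in the gas phase, in electronic energy with zero-point energy, above the reactant at its lowest located minimum.

B: Enthalpy?

A: Here the saddle point stands at a barrier of 26.2 kcal/mol at ωB97M-V/def2-TZVP//B3LYP-D3(BJ)/def2-SVP in the gas phase, in enthalpy, above the reactant at its lowest located minimum.

B: What exactly is the free energy of activation?

A: The free energy of activation is the difference in Gibbs free energy between the saddle point and the reactant. Its plainest form is a barrier of 28.1 kcal/mol at ωB97M-V/def2-TZVP//B3LYP-D3(BJ)/def2-SVP in the gas phase, in free energy (harmonic, 1 atm), above the reactant at its lowest located minimum.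

B: And the treatment of the low modes?

A: Their separate treatment yields a barrier of 27.6 kcal/mol at ωB97M-V/def2-TZVP//B3LYP-D3(BJ)/def2-SVP in the gas phase, in free energy (low modes after Grimme, 1 atm), above the reactant at its lowest located minimum.

B: The standard state?

A: For the other standard state the calculation has a barrier of 28.1 kcal/mol at ωB97M-V/def2-TZVP//B3LYP-D3(BJ)/def2-SVP in the gas phase, in free energy (harmonic, 1 M), above the reactant at its lowest located minimum, and beside it a barrier of 27.6 kcal/mol at ωB97M-V/def2-TZVP//B3LYP-D3(BJ)/def2-SVP in the gas phase, in free energy (low modes after Grimme, 1 M), above the reactant at its lowest located minimum.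

B: Where does the step lead?

A: The geometry level has a reaction energy of -11.4 kcal/mol at B3LYP-D3(BJ)/def2-SVP in the gas phase, in electronic energy, between the minima at the two ends of the path. The single-point level has a reaction energy of -4.0 kcal/mol at ωB97M-V/def2-TZVP//B3LYP-D3(BJ)/def2-SVP in the gas phase, in electronic energy, between the minima at the two ends of the path. Next comes a reaction energy of -2.9 kcal/mol at ωB97M-V/def2-TZVP//B3LYP-D3(BJ)/def2-SVP in the gas phase, in electronic energy, between the reactant and the product, each at its lowest located minimum. The blind forecast of -10.0 kcal/mol for the reaction energy in electronic energy between the reactant and the product, each at its lowest located minimum at ωB97M-V/def2-TZVP//B3LYP-D3(BJ)/def2-SVP in the gas phase lies 7.1 kcal/mol under the calculated value.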